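How much energy does the step `C1CC1[N+:1]([BH3-:3])=[CH2:4]>>C1CC1[N:1]([BH2:3])[CH3:4]` demand? The step drawn here, read from left to right, is a hydride shift from boron to carbon in the Lewis adduct of a borane and an imine. The step starts from the Lewis adduct of the borane and the imine, and the B-N bond stays; the saddle point and the path are computed here for that adduct alone, in the gas phase.

The drawing on the left sets the task. N1 carries a positive formal charge and three substituents: a cyclopropyl group, the boron atom B3 and the methylene carbon C4, which is joined to it by a double bond. B3 carries a negative formal charge and three hydrogens, one of them H3. On the right the formal charges are gone, B3 keeps two hydrogens, and C4 has become a methyl group on N1. The bond changes are therefore readable from the structures: H3-C4 forms, B3-H3 breaks, and C4-N1 drops to a single bond. H3 has to pass from boron to a carbon atom on the other side of nitrogen. What do the two bonds to H3 look like at the saddle point, and does that structure stand nearer the reactant or the product?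

The optimised reactant has B3-H3 measuring 1.22 Å at the reactant end of the path, and the optimised product has H3-C4 measuring 1.10 Å at the product end of the path. The saddle point shows 2.03 Å for H3-C4 and 1.25 Å for B3-H3 at the transition state. Charges are IAO charges and bond orders are Wiberg bond orders in the IAO basis, at B3LYP-D3(BJ)/def2-SVP. How far has each of the two bonds come? H3-C4 has made 8% of its change in bond order at the transition state, and B3-H3 has made 16% of its change in bond order. On average the two forming and breaking bonds stand at 12% of their change in bond order, and the saddle point is early. The path runs in one stage.

What of the two bonds at N1? This structure has C4-N1 with a bond order of 1.54 at the transition state and B3-N1 with a bond order of 0.60.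

What charge does the travelling hydrogen carry, and how do the atoms on either side of it respond? The calculation places -0.04 e on H3 at the reactant end of the path and 0.00 e on H3 at the transition state. The atom it leaves has -0.35 e on B3 at the reactant end of the path and -0.27 e on B3 at the transition state. The atom it approaches has -0.08 e on C4 at the reactant end of the path and -0.01 e on C4 at the transition state.

That leaves the energy of the step. The setting, unless another is named: free energy (low modes after Grimme, 1 atm), ωB97M-V/def2-TZVP//B3LYP-D3(BJ)/def2-SVP, the gas phase, with a barrier measured from the minimum at the reactant end of the path. The climb to the saddle point comes out as a barrier of 26.8 kcal/mol in free energy (low modes after Grimme, 1 atm) above the minimum at the reactant end of the path at ωB97M-V/def2-TZVP//B3LYP-D3(BJ)/def2-SVP in the gas phase. Where does the step end? The path closes with a -27.2 kcal/mol reaction energy in free energy (low modes after Grimme, 1 atm) between the minima at the two ends of the path at ωB97M-V/def2-TZVP//B3LYP-D3(BJ)/def2-SVP in the gas phase.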